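We have three bonds to account for in `Cc1ccc(C[C:7]#[CH:3])cc1.C[S:1][OH:5]>>Cc1ccc(C[C:7](=[CH2:3])[S@:1](C)=[O:5])cc1`: C3-H5 and C7-S1 form, and O5-H5 breaks. The step drawn here, read from left to right, is a syn addition of a sulfenic acid to an alkyne over five centres, giving the vinyl sulfoxide. Let us read the board slowly. H5 starts on O5 and ends on C3, the terminal carbon of the alkyne. S1, which keeps its methyl group, ends on C7, the carbon that carries the benzylic methylene. C3-C7 is triple on the left and double on the right, and S1-O5 goes from single to double.

The saddle point and the minima on both sides were optimised at B3LYP-D3(BJ)/def2-SVP, and every other level we write up here is a single point on those structures. How high is the barrier at the geometry's own level? What does each of the other levels give for this same saddle point? And how far does each one stand from the geometry's own level?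

What follows is electronic energy at B3LYP-D3(BJ)/def2-SVP in the gas phase wherever nothing else is named, with each barrier counted from the complex of the two partners. We begin at the geometry's own level, where the calculation gives a 14.9 kcal/mol barrier at B3LYP-D3(BJ)/def2-SVP in the gas phase, in electronic energy, above the complex of the two partners. The first single point on those structures brings a 16.5 kcal/mol barrier at B3LYP/def2-SVP//B3LYP-D3(BJ)/def2-SVP in the gas phase, in electronic energy, above the complex of the two partners. A change of basis set brings a 14.9 kcal/mol barrier at B3LYP-D3(BJ)/6-31G(d)//B3LYP-D3(BJ)/def2-SVP in the gas phase, in electronic energy, above the complex of the two partners. A change of functional brings an 18.7 kcal/mol barrier at ωB97X-D/def2-SVP//B3LYP-D3(BJ)/def2-SVP in the gas phase, in electronic energy, above the complex of the two partners.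

Now the reaction energies, with the levels in the same order. We start from a -16.9 kcal/mol reaction energy at B3LYP-D3(BJ)/def2-SVP in the gas phase, in electronic energy, between the minima at the two ends of the path. Next on the board goes a -15.9 kcal/mol reaction energy at B3LYP/def2-SVP//B3LYP-D3(BJ)/def2-SVP in the gas phase, in electronic energy, between the minima at the two ends of the path. Beneath it we write a -22.3 kcal/mol reaction energy at B3LYP-D3(BJ)/6-31G(d)//B3LYP-D3(BJ)/def2-SVP in the gas phase, in electronic energy, between the minima at the two ends of the path. The list closes with a -17.0 kcal/mol reaction energy at ωB97X-D/def2-SVP//B3LYP-D3(BJ)/def2-SVP in the gas phase, in electronic energy, between the minima at the two ends of the path.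

Back to the barriers, and to the shifts. For the dispersion term, at B3LYP-D3(BJ)/def2-SVP, in electronic energy, the D3(BJ) dispersion term lowers the barrier, counted from the complex of the two partners, by 1.6 kcal/mol. Turning to the basis set, from B3LYP-D3(BJ)/def2-SVP to B3LYP-D3(BJ)/6-31G(d)//B3LYP-D3(BJ)/def2-SVP the barrier, counted from the complex of the two partners, moves by 0.0 kcal/mol, which counts as about the same; both barriers are in electronic energy in the gas phase. And for the remaining level, from B3LYP-D3(BJ)/def2-SVP to ωB97X-D/def2-SVP//B3LYP-D3(BJ)/def2-SVP the barrier, counted from the complex of the two partners, rises by 3.8 kcal/mol; both barriers are in electronic energy in the gas phase.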